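`C[C:7](C)=[N+:4]=[N-:6].CCO[CH:1]=[C:8](C)C`

What does exchanging the ethoxy group on C1 for a cyanomethyl group do to the barrier of this cycloaddition, and what differs between the two transition states? The ethoxy member is drawn as `C[C:7](C)=[N+:4]=[N-:6].CCO[CH:1]=[C:8](C)C>>CCO[CH:1]1[C:7](C)(C)[N:4]=[N:6][C:8]1(C)C`, and the cyanomethyl member as `C[C:7](C)=[N+:4]=[N-:6].C[C:8](C)=[CH:1]CC#N>>C[C:7]1(C)[N:4]=[N:6][C:8](C)(C)[CH:1]1CC#N`. The dipole `C[C:7](C)=[N+:4]=[N-:6]` is the same in both, with two methyl groups on its carbon C7 and with N6 as its terminal nitrogen. The alkene of the ethoxy member is `CCO[CH:1]=[C:8](C)C`, and that of the cyanomethyl member is `C[C:8](C)=[CH:1]CC#N`. In each alkene C8 bears two methyl groups, while C1 bears one hydrogen and the varied group. The ethoxy group is joined to C1 through its oxygen, whereas in the cyanomethyl group a methylene stands between C1 and the cyano group. The varied group thus sits on an atom that gains a bond: C7-C1 forms, and N6-C8 forms at the other end of the dipole. C7-N4 and C1-C8 drop to single bonds, and C7, N4, N6, C8 and C1 close a ring of five atoms.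

From these structures the forecaster reasoned that the dipole would be a strong nucleophile at C7. It reasoned that the ethoxy group would donate strongly into the double bond and, mistakenly, that this would put electron density on the very carbon that C7 would have to attack; in an enol ether that density goes to the far carbon, here C8. The forecaster expected the methylene to insulate the cyano group from the double bond. A mild inductive withdrawal should then make C1 slightly more electrophilic. The forecaster concluded that the cyanomethyl member would have the lower barrier, and it guessed a size for the gap.

Unless the sentence names something else, read every energy as electronic energy at ωB97M-V/def2-TZVP on geometries from B3LYP-D3(BJ)/def2-SVP in the gas phase and every barrier as measured from the separated molecules. The blind forecast that the cyanomethyl member would have the lower barrier holds: the barrier in electronic energy above the separated molecules at ωB97M-V/def2-TZVP//B3LYP-D3(BJ)/def2-SVP in the gas phase for the cyanomethyl member, 12.4 kcal/mol, is lower than that for the ethoxy member, 16.1 kcal/mol. As to the size of the difference, the blind forecast of 3.0 kcal/mol for the gap by which the cyanomethyl member would lie below the other, both barriers taken in electronic energy above the separated molecules at ωB97M-V/def2-TZVP//B3LYP-D3(BJ)/def2-SVP in the gas phase, came out 0.7 kcal/mol too small, which counts as a hit. With the group on C1 exchanged, the barrier in electronic energy above the separated molecules at ωB97M-V/def2-TZVP//B3LYP-D3(BJ)/def2-SVP in the gas phase of the ethoxy member lies 3.7 kcal/mol above that of the cyanomethyl member.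

Now the transition states. The charges are IAO charges and the bond orders are of Wiberg's kind, in the IAO basis, at B3LYP-D3(BJ)/def2-SVP. The change on C1 puts C7-C1 in question, and with it N6-C8. C7-C1 and N6-C8 are about equally far along at the transition state of the ethoxy member, and C7-C1 and N6-C8 are about equally far along at the transition state of the cyanomethyl member. On the position along the path, the transition state is early in both members. Across the pair, the two members are about the same in the mean share of their change in bond order that the two forming bonds have made, the charge on C7, the charge on N6 and the synchronicity, all at the transition state.

What differs sits on the two alkene carbons. On C1, which carries the varied group, the charge on C1 at the transition state of the cyanomethyl member, -0.18 e, is more negative than that at the transition state of the ethoxy member, 0.01 e. On C8, the atom bonded to it in the alkene, the charge on C8 at the transition state of the ethoxy member, -0.01 e, is more negative than that at the transition state of the cyanomethyl member, 0.02 e. The step ends in the rings `CCOC1C(C)(C)N=NC1(C)C` and `CC1(C)N=NC(C)(C)C1CC#N`, and for these two the reaction energy in electronic energy between the separate, relaxed molecules of the two sides at ωB97M-V/def2-TZVP//B3LYP-D3(BJ)/def2-SVP in the gas phase for the cyanomethyl member, -43.9 kcal/mol, is lower than that for the ethoxy member, -40.2 kcal/mol. Finally, the barrier in electronic energy above the separated molecules at B3LYP-D3(BJ)/def2-SVP in the gas phase for the cyanomethyl member, 9.0 kcal/mol, is lower than that for the ethoxy member, 12.8 kcal/mol.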